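`FC(F)(F)c1cccc([C:6]#[N+:5][O-:7])c1.C[C:3]#[CH:2]`

Look first at what sits on the reacting atoms. C6 carries a benzene ring, and on that ring a trifluoromethyl group stands meta to C6. C6 is triply bonded to N5, which bears the formal plus charge, and N5 is joined to O7, which bears the formal minus charge. On the other partner, C3 carries a methyl group and C2 carries a hydrogen, with a triple bond between those two carbons. Drawn out, the step reads `FC(F)(F)c1cccc([C:6]#[N+:5][O-:7])c1.C[C:3]#[CH:2]>>C[c:3]1[o:7][n:5][c:6](-c2cccc(C(F)(F)F)c2)[cH:2]1`.

As drawn, from left to right, this step is a 1,3-dipolar cycloaddition of a nitrile oxide to an alkyne.

Two bonds form: C6-C2 and O7-C3. The product is drawn with a five-membered ring of C3, O7, N5, C6 and C2, so the methyl group ends up on the ring carbon bonded to O7, and the benzene ring on the ring carbon bonded to N5. The hydrogen stays on C2, between those two carbons.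

The saddle point and the minima on both sides were optimised at B3LYP-D3(BJ)/def2-SVP, and the other levels are single points on those geometries. How high is the barrier to closing this ring? How far apart do the levels put that figure? For the energies that come, here the level is B3LYP-D3(BJ)/def2-SVP in the gas phase, energies are told in electronic energy and a barrier is measured from the separated molecules, save where something else is named.

Take the shifts ahead of the barriers, starting with the level that differs in both functional and basis set. With B3LYP-D3(BJ)/def2-SVP as the reference, M06-2X/def2-TZVP//B3LYP-D3(BJ)/def2-SVP gives a barrier, counted from the separated molecules, that is 7.1 kcal/mol higher, in electronic energy in the gas phase. The remaining level keeps the basis set of the geometry's own level and uses another functional. With B3LYP-D3(BJ)/def2-SVP as the reference, ωB97X-D/def2-SVP//B3LYP-D3(BJ)/def2-SVP gives a barrier, counted from the separated molecules, that is 3.9 kcal/mol higher, in electronic energy in the gas phase.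

Now the barriers themselves, in the same order. With the saddle point and the minima on both sides kept as optimised at B3LYP-D3(BJ)/def2-SVP, the barrier in electronic energy above the separated molecules in the gas phase comes to 10.2 kcal/mol at B3LYP-D3(BJ)/def2-SVP, 17.3 kcal/mol at M06-2X/def2-TZVP and 14.1 kcal/mol at ωB97X-D/def2-SVP.

What about the other end of the path, the product against the two starting molecules? The step has a -82.9 kcal/mol reaction energy at B3LYP-D3(BJ)/def2-SVP in the gas phase, in electronic energy, between the separate, relaxed molecules of the two sides. Next comes a -81.9 kcal/mol reaction energy at M06-2X/def2-TZVP//B3LYP-D3(BJ)/def2-SVP in the gas phase, in electronic energy, between the separate, relaxed molecules of the two sides, and then a -89.2 kcal/mol reaction energy at ωB97X-D/def2-SVP//B3LYP-D3(BJ)/def2-SVP in the gas phase, in electronic energy, between the separate, relaxed molecules of the two sides.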